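Student: For the step `CC[C:1](=O)[N:2](C)/[CH:5]=[N:9]/C(C)(C)C>>CC[C:1](=O)[N:9](C(C)(C)C)/[CH:5]=[N:2]/C`, how high is the barrier, and what does the transition state look like to someone guessing from the drawing alone?

Tutor: Let us start where a forecaster started, with the drawing and nothing else. It could see the structures and which bonds change. It could see no energy, no length and no bond order from the calculation. So read the drawing first, as it did. C1 is the carbonyl carbon of the propanoyl group. On the left, C1 is bonded to N2, and N2 also carries a methyl group and C5. C5 is joined by a double bond to N9, and N9 carries the tert-butyl group. On the right, C1 is bonded to N9, and the double bond lies between C5 and N2. So C1-N9 forms and C1-N2 breaks in the same step, while N2-C5 rises to a double bond and C5-N9 drops to a single bond.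

As drawn, from left to right, this step is a 1,3-shift of an acyl group between the two nitrogens of an amidine.

Now follow the reasoning of the forecaster. The forecaster pictured C1 with partial bonds to both nitrogens at the transition state. It reasoned that the amidine core would have to twist to bring N9 within reach of C1. The forecaster thought this twist would cost conjugation. It argued that the tert-butyl group would hinder the approach of C1 to N9 and so add to the barrier. The forecaster concluded that these costs would call for a barrier figure of its own choosing. It also judged that the tert-butyl group next to the carbonyl and its ethyl chain would make the product the harder end to reach. From this it reasoned that the transition state would be late. The old bond C1-N2 should then be stretched further than the new bond C1-N9, and the forecaster guessed a length for each.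

Now we can turn to the calculation and take these items one at a time, starting with the height of the climb. The setting, unless another is named: free energy (harmonic, 1 atm), ωB97M-V/def2-TZVP//B3LYP-D3(BJ)/def2-SVP, the gas phase, with a barrier measured from the minimum at the reactant end of the path. For this step the calculation gives a barrier of 35.6 kcal/mol at ωB97M-V/def2-TZVP//B3LYP-D3(BJ)/def2-SVP in the gas phase, in free energy (harmonic, 1 atm), above the minimum at the reactant end of the path. The blind forecast of 31.0 kcal/mol for the barrier in free energy (harmonic, 1 atm) above the minimum at the reactant end of the path at ωB97M-V/def2-TZVP//B3LYP-D3(BJ)/def2-SVP in the gas phase turned out 4.6 kcal/mol too low.

What about the bond being made? The optimised structure has C1-N9 at 1.79 Å at the transition state, on the way to C1-N9 at 1.41 Å at the product end of the path. The blind forecast of 1.80 Å for C1-N9 at the transition state turned out 0.01 Å too long, which counts as a hit.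

And the bond being lost? It starts as C1-N2 at 1.41 Å at the reactant end of the path and stands as C1-N2 at 1.68 Å at the transition state. The forecast of 1.95 Å for C1-N2 turned out 0.27 Å too long. Set beside each other, C1-N9 at the transition state, 1.79 Å, is longer than C1-N2, 1.68 Å.

Lengths are one view of the saddle point, and bond orders are another. By bond order is meant the Wiberg bond order in the IAO basis, by charge the IAO charge, at B3LYP-D3(BJ)/def2-SVP. For the two bonds at C1, the computed structure has a bond order of 0.53 for C1-N9 at the transition state and a bond order of 0.63 for C1-N2. Around C5 we find a bond order of 1.43 for N2-C5 and a bond order of 1.49 for C5-N9.

The charges deserve a look too, each atom at both points. The nitrogen giving up the acyl group shows N2 with a charge of -0.16 e at the reactant end of the path, then N2 with a charge of -0.22 e at the transition state. The nitrogen receiving it shows N9 with a charge of -0.34 e at the reactant end of the path, then N9 with a charge of -0.26 e at the transition state. The carbon in transit shows C1 with a charge of 0.42 e at the reactant end of the path, then C1 with a charge of 0.44 e at the transition state.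

That leaves your second question, how far along the path the saddle point lies. C1-N9 stands at 47% of its change in bond order, and C1-N2 stands at 43% of its change in bond order. The two forming and breaking bonds have made 45% of their change in bond order on average. At the transition state, C1-N9 and C1-N2 are about equally far along, with a synchronicity of 0.96 at the transition state. As to where the saddle point stands on the path, the blind forecast that the transition state would be late does not hold: this is a central transition state.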